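`COc1cccc([S@:9]([CH2:2][CH:3]=[CH2:1])=[O:5])c1`

The reacting sulfur, S9, carries three groups in the reactant as drawn: the oxygen O5, the methylene carbon C2 of an allyl chain, and a benzene ring with a methoxy group meta to the sulfur. The step as drawn is `COc1cccc([S@:9]([CH2:2][CH:3]=[CH2:1])=[O:5])c1>>COc1cccc([S:9][O:5][CH2:1][CH:3]=[CH2:2])c1`. As drawn, from left to right, this step is a [2,3]-sigmatropic rearrangement of an allylic sulfoxide or selenoxide (the Mislow-Evans type).

The reactant `[CH2:1]=[CH:3][CH2:2][S@:9](=[O:5])c1cccc(OC)c1` is an allyl aryl sulfoxide, and its sulfur is drawn as a stereocentre of defined configuration. Next to C2 stands C3, a carbon with one hydrogen, and C3 is joined by the drawn double bond to C1, a terminal methylene carbon with two hydrogens. No substituent other than hydrogen sits on the allyl chain, and S9 is its one point of attachment. No bond of the benzene ring or of the methoxy group changes in the step. One bond forms and one breaks: C1-O5 forms and C2-S9 breaks. C3-C2 rises to a double bond, C1-C3 drops to a single bond, and S9-O5 drops to a single bond. At the saddle point S9, O5, C1, C3 and C2 form a ring of five atoms. The product `[CH2:2]=[CH:3][CH2:1][O:5][S:9]c1cccc(OC)c1` is a sulfenate ester. Its new link is the carbon-oxygen bond at C1, now a methylene carbon bearing O5, while C2 has become the terminal carbon of the alkene. S9 now bears the aryl ring and O5, and it carries no stereo mark. The allyl chain is thereby attached through the end opposite to the one that held it in the reactant.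

The geometries come from B3LYP-D3(BJ)/def2-SVP; the barriers, electronic energies in the gas phase, count from the reactant at its lowest located minimum. This step's barrier is 24.2 kcal/mol at M06-2X/def2-TZVP and 25.2 kcal/mol at ωB97M-V/def2-TZVP: it moves by +1.0 kcal/mol. Its class, 99 steps computed alike, has a median of +0.4 kcal/mol for that change, with eight of ten from -0.2 kcal/mol to +1.0 kcal/mol: this step lies at the upper edge of that span. Between M06-2X/def2-TZVP and ωB97M-V/def2-TZVP the class's median move is small, +0.4 kcal/mol: on a next step of this class computed alike it is the allowance that counts: 0.6 kcal/mol around the barrier at M06-2X/def2-TZVP with the median added, as in eight of ten or more of these steps. On this step itself 24.2 kcal/mol with the median added gives 24.6 kcal/mol, 0.6 kcal/mol from the 25.2 kcal/mol at ωB97M-V/def2-TZVP: within that allowance; without the median added the miss is 1.0 kcal/mol; this step is itself among the 99 steps counted.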